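`CCN[C:4](=O)[O:7][CH3:9]`

How much does the barrier of this step change when the level of theory changes?

Let us begin with the ring of atoms in which the bonds change: at the saddle point, C4, O7, C9 and H9 make up a ring of four atoms. To see how they get there, read the reactant `CCN[C:4](=O)[O:7][CH3:9]` from left to right. An ethyl group sits on a nitrogen, that nitrogen is joined to the carbonyl carbon C4, and C4 carries O7, which leads on to the methyl carbon C9. H9 is one of the hydrogens on C9. Now compare the two products, `CCN[CH:4]=O` and `[CH2:9]=[O:7]`. The new bond C4-H9 forms, C9-H9 breaks, C4-O7 breaks, and O7-C9 rises to a double bond. So one molecule becomes two.

The saddle point and the minima on both sides were optimised at B3LYP-D3(BJ)/def2-SVP. Every other level we meet is a single point on those same geometries. That leaves us with three questions. How high is the barrier at the level of the geometry? What does each other level give? And how large is the shift in each case?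

Unless something else is named, an energy here is an electronic energy at B3LYP-D3(BJ)/def2-SVP in the gas phase, and a barrier is counted from the minimum at the reactant end of the path. For this step, the calculation gives a barrier in electronic energy above the minimum at the reactant end of the path at B3LYP-D3(BJ)/def2-SVP in the gas phase that comes to 92.2 kcal/mol. The two ends of the path are separated by a 25.7 kcal/mol reaction energy in electronic energy between the minima at the two ends of the path at B3LYP-D3(BJ)/def2-SVP in the gas phase.

Let us stay with the same basis set to begin with, and take the level whose name lacks the D3(BJ) ending. Its single point yields a barrier in electronic energy above the minimum at the reactant end of the path at B3LYP/def2-SVP//B3LYP-D3(BJ)/def2-SVP in the gas phase that comes to 93.7 kcal/mol. For the step as a whole, the same structures yield a 25.6 kcal/mol reaction energy in electronic energy between the minima at the two ends of the path at B3LYP/def2-SVP//B3LYP-D3(BJ)/def2-SVP in the gas phase. How large is the shift? Set against B3LYP-D3(BJ)/def2-SVP, B3LYP/def2-SVP//B3LYP-D3(BJ)/def2-SVP raises the barrier, counted from the minimum at the reactant end of the path, by 1.5 kcal/mol, both in electronic energy in the gas phase.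

Next, the name changes in both parts, functional and basis set. What does M06-2X/def2-TZVP give? Here the calculation has a barrier in electronic energy above the minimum at the reactant end of the path at M06-2X/def2-TZVP//B3LYP-D3(BJ)/def2-SVP in the gas phase that comes to 95.7 kcal/mol. Its figure for the whole step is a 29.2 kcal/mol reaction energy in electronic energy between the minima at the two ends of the path at M06-2X/def2-TZVP//B3LYP-D3(BJ)/def2-SVP in the gas phase. Set beside the level of the geometry, the shift is plain: set against B3LYP-D3(BJ)/def2-SVP, M06-2X/def2-TZVP//B3LYP-D3(BJ)/def2-SVP raises the barrier, counted from the minimum at the reactant end of the path, by 3.5 kcal/mol, both in electronic energy in the gas phase.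

One level remains, with the same basis set as the last one and another functional. On these structures it delivers a barrier in electronic energy above the minimum at the reactant end of the path at ωB97M-V/def2-TZVP//B3LYP-D3(BJ)/def2-SVP in the gas phase that comes to 93.3 kcal/mol. For the whole step it delivers a 27.0 kcal/mol reaction energy in electronic energy between the minima at the two ends of the path at ωB97M-V/def2-TZVP//B3LYP-D3(BJ)/def2-SVP in the gas phase. Its shift completes our answer: set against B3LYP-D3(BJ)/def2-SVP, ωB97M-V/def2-TZVP//B3LYP-D3(BJ)/def2-SVP raises the barrier, counted from the minimum at the reactant end of the path, by 1.1 kcal/mol, both in electronic energy in the gas phase.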